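`Cc1ccc(/[CH:9]=[CH:6]/[CH2:8][SiH2:3]C)cc1`

Look first at what sits on the reacting atoms. Si3 carries a methyl group and two hydrogens, and it is bonded to C8, a methylene carbon. C8 is joined to C6, and C6 is joined by a double bond to C9. C9 carries one hydrogen and a benzene ring, and that ring has a methyl group at the position opposite. So the silicon stands at one end of a three-carbon chain and the ring at the other. What happens to that chain? Here is the reaction as drawn: `Cc1ccc(/[CH:9]=[CH:6]/[CH2:8][SiH2:3]C)cc1>>Cc1ccc([C@@H:9]([SiH2:3]C)[CH:6]=[CH2:8])cc1`. The step drawn here, read from left to right, is a 1,3-silyl shift of an allylsilane. Now compare the two sides. Si3-C9 forms and Si3-C8 breaks. C8-C6 rises to a double bond, and C6-C9 drops to a single bond.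

How high is the barrier? Is there one answer, or are there several? Which kind of energy are you quoting, and from which starting point are you counting? Take these in turn.

One convention comes first: what follows is electronic energy at ωB97M-V/def2-TZVP on geometries from B3LYP-D3(BJ)/def2-SVP in the gas phase wherever nothing else is named, with each barrier counted from the reactant at its lowest located minimum. Begin with the bare electronic energy, where the calculation gives a 47.0 kcal/mol barrier in electronic energy above the reactant at its lowest located minimum at ωB97M-V/def2-TZVP//B3LYP-D3(BJ)/def2-SVP in the gas phase. What about zero-point energy? The saddle point then stands at a 45.9 kcal/mol barrier in electronic energy with zero-point energy above the reactant at its lowest located minimum at ωB97M-V/def2-TZVP//B3LYP-D3(BJ)/def2-SVP in the gas phase. And the enthalpy of activation? That is the heat taken up at constant pressure in carrying the reactant to the saddle point. Here you have a 45.4 kcal/mol barrier in enthalpy above the reactant at its lowest located minimum at ωB97M-V/def2-TZVP//B3LYP-D3(BJ)/def2-SVP in the gas phase. And free energy? The harmonic treatment brings a 47.6 kcal/mol barrier in free energy (harmonic, 1 atm) above the reactant at its lowest located minimum at ωB97M-V/def2-TZVP//B3LYP-D3(BJ)/def2-SVP in the gas phase. What does the treatment of the low modes do? The calculation arrives at a 46.8 kcal/mol barrier in free energy (low modes after Grimme, 1 atm) above the reactant at its lowest located minimum at ωB97M-V/def2-TZVP//B3LYP-D3(BJ)/def2-SVP in the gas phase. Then the standard state remains. In the harmonic case you have a 47.6 kcal/mol barrier in free energy (harmonic, 1 M) above the reactant at its lowest located minimum at ωB97M-V/def2-TZVP//B3LYP-D3(BJ)/def2-SVP in the gas phase. In the case after Grimme you have a 46.8 kcal/mol barrier in free energy (low modes after Grimme, 1 M) above the reactant at its lowest located minimum at ωB97M-V/def2-TZVP//B3LYP-D3(BJ)/def2-SVP in the gas phase.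

From where is the barrier counted? Up to here every count has run from one zero. The minimum at the reactant end of the path is a starting point of its own, and from it the calculation gives a 46.4 kcal/mol barrier in electronic energy above the minimum at the reactant end of the path at ωB97M-V/def2-TZVP//B3LYP-D3(BJ)/def2-SVP in the gas phase.

Where does the step lead? The step carries a 5.7 kcal/mol reaction energy in electronic energy between the minima at the two ends of the path at B3LYP-D3(BJ)/def2-SVP in the gas phase. It carries a 4.0 kcal/mol reaction energy in electronic energy between the minima at the two ends of the path at ωB97M-V/def2-TZVP//B3LYP-D3(BJ)/def2-SVP in the gas phase.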